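In `COC(OC)[C:9](/[CH:2]=[CH:5]\[CH:7]=[CH2:4])=[C:6]=O>>COC(OC)[C:9]1=[CH:2][CH:5]=[CH:7][CH2:4][C:6]1=O` the one bond that has to be made is C6-C4, which joins the ketene carbon C6 to the methylene end C4 of the chain. No bond is broken outright, and the remaining changes are changes of order along the chain. C9-C2 rises to a double bond and C5-C7 rises to a double bond. C6-C9 drops to a single bond, C2-C5 drops to a single bond and C7-C4 drops to a single bond. The product is a six-membered ring that carries a ketone and a dimethoxymethyl group. As drawn, from left to right, this step is a six-electron ring closure of a dienylketene to a cyclohexa-2,4-dienone.

One saddle point joins these two structures, and its barrier can be quoted as several numbers. How high is it in bare electronic energy? How far does it move when zero-point energy, enthalpy and free energy replace that quantity? What happens on the same geometries at other levels, and what does a continuum solvent change?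

Energies are given in electronic energy at ωB97M-V/def2-TZVP//B3LYP-D3(BJ)/def2-SVP in the gas phase, unless something else is named, and a barrier is counted from the reactant at its lowest located minimum. The closure to the ring faces a barrier in electronic energy above the reactant at its lowest located minimum at ωB97M-V/def2-TZVP//B3LYP-D3(BJ)/def2-SVP in the gas phase that comes to 12.9 kcal/mol. Zero-point energy comes in next, and the step shows a barrier in electronic energy with zero-point energy above the reactant at its lowest located minimum at ωB97M-V/def2-TZVP//B3LYP-D3(BJ)/def2-SVP in the gas phase that comes to 12.7 kcal/mol. The next kind is enthalpy, with a barrier in enthalpy above the reactant at its lowest located minimum at ωB97M-V/def2-TZVP//B3LYP-D3(BJ)/def2-SVP in the gas phase that comes to 11.9 kcal/mol. The free energy of activation is the Gibbs energy of the transition state minus that of the reactant at a given temperature and standard state, the quantity that enters the rate of a step. The harmonic treatment gives a barrier in free energy (harmonic, 1 atm) above the reactant at its lowest located minimum at ωB97M-V/def2-TZVP//B3LYP-D3(BJ)/def2-SVP in the gas phase that comes to 14.0 kcal/mol. Its counterpart at the other standard state is a barrier in free energy (harmonic, 1 M) above the reactant at its lowest located minimum at ωB97M-V/def2-TZVP//B3LYP-D3(BJ)/def2-SVP in the gas phase that comes to 14.0 kcal/mol. Treating the low modes after Grimme brings a barrier in free energy (low modes after Grimme, 1 atm) above the reactant at its lowest located minimum at ωB97M-V/def2-TZVP//B3LYP-D3(BJ)/def2-SVP in the gas phase that comes to 13.7 kcal/mol. At the other standard state the step has a barrier in free energy (low modes after Grimme, 1 M) above the reactant at its lowest located minimum at ωB97M-V/def2-TZVP//B3LYP-D3(BJ)/def2-SVP in the gas phase that comes to 13.7 kcal/mol.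

The geometries stay as they are in the next comparison, and only the level of the energy changes. On the geometries optimised at B3LYP-D3(BJ)/def2-SVP, the saddle point's and those of the minima on both sides, the barrier in electronic energy above the reactant at its lowest located minimum in the gas phase comes to 9.2 kcal/mol at B3LYP-D3(BJ)/def2-SVP, 10.5 kcal/mol at B3LYP-D3(BJ)/def2-TZVP, 8.9 kcal/mol at PBE0-D3(BJ)/def2-TZVP, 13.1 kcal/mol at ωB97X-D/6-311+G(d,p) and 12.9 kcal/mol at ωB97M-V/def2-TZVP. Each level can also be set beside the level of the geometries. For the first pairing, set against B3LYP-D3(BJ)/def2-SVP, B3LYP-D3(BJ)/def2-TZVP//B3LYP-D3(BJ)/def2-SVP raises the barrier, counted from the reactant at its lowest located minimum, by 1.3 kcal/mol, both in electronic energy in the gas phase. For the second, set against B3LYP-D3(BJ)/def2-SVP, PBE0-D3(BJ)/def2-TZVP//B3LYP-D3(BJ)/def2-SVP moves the barrier, counted from the reactant at its lowest located minimum, by 0.3 kcal/mol, which counts as about the same, both in electronic energy in the gas phase. For the third, set against B3LYP-D3(BJ)/def2-SVP, ωB97X-D/6-311+G(d,p)//B3LYP-D3(BJ)/def2-SVP raises the barrier, counted from the reactant at its lowest located minimum, by 3.9 kcal/mol, both in electronic energy in the gas phase.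

A continuum solvent comes last. For acetonitrile, going from the gas phase to a conductor-like polarizable continuum model of acetonitrile at B3LYP-D3(BJ)/def2-SVP, in electronic energy, lowers the barrier, counted from the reactant at its lowest located minimum, by 1.1 kcal/mol. With the second acetonitrile model, going from the gas phase to the SMD (solvation model based on density) continuum model of acetonitrile at B3LYP-D3(BJ)/def2-SVP, in electronic energy, moves the barrier, counted from the reactant at its lowest located minimum, by 0.9 kcal/mol, which counts as about the same. For toluene, going from the gas phase to a conductor-like polarizable continuum model of toluene at B3LYP-D3(BJ)/def2-SVP, in electronic energy, moves the barrier, counted from the reactant at its lowest located minimum, by 0.6 kcal/mol, which counts as about the same. With the second toluene model, going from the gas phase to the SMD (solvation model based on density) continuum model of toluene at B3LYP-D3(BJ)/def2-SVP, in electronic energy, moves the barrier, counted from the reactant at its lowest located minimum, by 0.5 kcal/mol, which counts as about the same.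

Where does the step lead? The step ends with a reaction energy in electronic energy between the minima at the two ends of the path at B3LYP-D3(BJ)/def2-SVP in the gas phase that comes to -27.0 kcal/mol. The ring closure has a reaction energy in electronic energy between the minima at the two ends of the path at ωB97M-V/def2-TZVP//B3LYP-D3(BJ)/def2-SVP in the gas phase that comes to -27.7 kcal/mol.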